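Take the step as drawn: `CO[C@@H]1[C@@H](C=O)[C@H:2]2[CH:3]=[N:4][C@:6]1(C)[N:8]=[N:1]2>>CO[C@@H]1[C@@H](C=O)[CH:2]=[CH:3][N:4]=[C:6]1C.[N:1]#[N:8]`.

The step drawn here, read from left to right, is a retro-Diels-Alder loss of dinitrogen from the bridged adduct of an azine and an alkene or allene.

What sits at the reacting atoms? C6 carries a methyl group and C2 a hydrogen. The carbon next to C6 bears a methoxy group, and the carbon next to C2 bears a formyl group.

What do you have on the left? You have one bicyclic molecule with three bridges between C2 and C6. N1 and N8, joined by a double bond, make up one bridge, and C3 and N4, also joined by a double bond, make up the second. The third bridge is the pair of saturated carbons with the methoxy and formyl groups.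

And on the right? You have two molecules: dinitrogen, made of N1 and N8 alone, and a monocyclic molecule whose six-membered ring holds one nitrogen.

Which bonds are gone? C6-N8 breaks, and N1-C2 breaks. Which bonds are new? None joins two atoms that were apart on the left. Four bonds between atoms that stay bonded change as drawn. N8-N1 rises to a triple bond. C2-C3 rises to a double bond, and C6-N4 rises to a double bond. C3-N4 drops to a single bond. C2 and C6 have stereo marks on the left and none on the right.

Each reaction energy is the difference between the separate, relaxed molecules of the two sides: what the product side has, less what the reactant side has; the class is one in which one molecule becomes two; the geometries, the harmonic frequencies and the energies all come from one level, B3LYP-D3(BJ)/def2-SVP in the gas phase; free energies are for ideal gases at 298.15 K, each species at 1 atm.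

The correction of this step is -15.6 kcal/mol: its reaction energy is -31.2 kcal/mol in electronic energy and -46.8 kcal/mol in free energy.

The entropy term alone comes to -13.4 kcal/mol: two molecules move and turn freely where one did, and what was vibration is now free motion; the rest of the correction, -2.2 kcal/mol, is zero-point energy and thermal enthalpy.

Across all classes, over 8,144 computed steps in which one molecule becomes two (none larger than 24 non-hydrogen atoms), the middle one of the corrections is -15.1 kcal/mol; four in five stay between -17.1 kcal/mol and -13.3 kcal/mol; where no class is known, take 15.1 kcal/mol off the electronic reaction energy and keep a margin of 2.0 kcal/mol. That margin comes from the steps counted, most of which lose a small molecule, and does not hold for every class: many steps that split a molecule take off about 18 kcal/mol.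

In this one class 538 steps are counted: median correction -15.3 kcal/mol, four fifths of them between -15.8 kcal/mol and -14.9 kcal/mol; this step's own correction lies inside that range.

The reaction energy in free energy of a further step of this class is estimated by its electronic reaction energy less 15.3 kcal/mol, the margin being 0.5 kcal/mol, that range's farthest reach from its median; both margins are on the correction between the two kinds of energy, neither on the level's own error.

The coarser rule, worked on this step, gives -46.3 kcal/mol where the calculation has -46.8 kcal/mol: 0.5 kcal/mol apart, inside the coarser rule's margin of 2.0 kcal/mol.

By the class's rule the estimate is -31.2 kcal/mol less 15.3 kcal/mol, or -46.5 kcal/mol: a gap of 0.3 kcal/mol to the computed -46.8 kcal/mol, inside that rule's margin of 0.5 kcal/mol; here the class's rule comes nearer.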